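Read the groups on the reacting atoms off the drawing: `C/[N:2]=[N+:5](\C)[N-:3]c1ccccc1F.C[C:6]#[CH:4]>>C[N:2]1[N:5](C)[N:3](c2ccccc2F)[C:6](C)=[CH:4]1`. As drawn, from left to right, this step is a 1,3-dipolar cycloaddition of an azimine to an alkyne.

The azimine `C/[N:2]=[N+:5](\C)[N-:3]c1ccccc1F` is a chain of three nitrogens. N2, at one end, carries a methyl group and is drawn with a double bond to N5. N5, the middle atom, carries a second methyl group and the formal plus charge. N3, at the other end, carries the formal minus charge and an aryl group, a phenyl ring with fluorine on the ring carbon next to the one bonded to N3. The alkyne `[CH:4]#[C:6]C` is propyne: C6 carries a methyl group, C4 carries one hydrogen, and a triple bond joins the two.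

Two bonds form. N2-C4 joins the methyl-bearing end of the chain to the alkyne carbon with the hydrogen, and N3-C6 joins the aryl-bearing end to the alkyne carbon with the methyl group. N2-N5 drops to a single bond, and C4-C6, a triple bond in the alkyne, is drawn as a double bond in the product `CC1=CN(C)N(C)N1c1ccccc1F`. That product is a ring of five atoms, in which the three nitrogens stand side by side and no atom carries a formal charge.

Every barrier here is an electronic energy at B3LYP-D3(BJ)/def2-SVP; the zero of every barrier is the separated molecules; the geometries are those optimised in the gas phase, and a solvent model enters by single-point energies on them. For this step the calculation gives a barrier of 12.6 kcal/mol in the gas phase and of 15.9 kcal/mol in a conductor-like polarizable continuum model of acetonitrile; that makes a shift of +3.3 kcal/mol. Across the 406 steps counted in this class, the median of the shifts is +3.6 kcal/mol, and +1.4 kcal/mol to +5.9 kcal/mol is the span of eight in ten; this step belongs to those counted and lies within that span. For a further step that belongs to this class, the class's rule gives that step's barrier in the conductor-like model of acetonitrile as the one in the gas phase plus 3.6 kcal/mol, plus or minus 2.3 kcal/mol (so far does the span reach from its median); that margin is on the change of medium alone; with 2.3 kcal/mol of margin on 3.6 kcal/mol, eight cases of ten share the sign of the shift, while its size runs from +1.4 kcal/mol to +5.9 kcal/mol. On the present step 12.6 kcal/mol plus 3.6 kcal/mol comes out at 16.2 kcal/mol, and the calculation in the conductor-like model of acetonitrile has 15.9 kcal/mol, and that leaves 0.3 kcal/mol, inside the margin; without the 3.6 kcal/mol of the rule the gap is 3.3 kcal/mol.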